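`c1ccc(O[C:1]([CH:2]=[C:8]=[O:4])=[O:9])cc1.[CH:5]#[CH:6]>>c1ccc(O[c:1]2[cH:2][c:8](=[O:4])[cH:6][cH:5][o:9]2)cc1`

`CC(=O)OC[C:1](=[O:9])[CH:2]=[C:8]=[O:4].[CH:5]#[CH:6]>>CC(=O)OC[c:1]1[o:9][cH:5][cH:6][c:8](=[O:4])[cH:2]1`

One class holds both reactions shown: taken from left to right as drawn, either one is a [4+2] cycloaddition of an alpha-oxoketene with an alkyne to a 4H-pyran-4-one.

The single change between the two structures is the group on C1: a phenoxy group in the phenoxy member, an acetoxymethyl group in the acetoxymethyl member. On the left-hand side of each reaction stand two molecules: the alkyne, with its carbons C5 and C6, and the alpha-oxoketene, whose chain has the carbonyl carbon C1 with its oxygen O9, then C2, then the ketene carbon C8 with its oxygen O4. On the right-hand side stands one molecule, with a six-membered ring containing one oxygen. Its ring atoms in order are O9, C5, C6, C8, C2 and C1. In both reactions the right-hand side has two bonds that the left-hand side lacks: O9-C5 and C8-C6. No bond is lost outright. O9-C1 drops to a single bond, C2-C8 drops to a single bond, and C1-C2 rises to a double bond. C5-C6, triple on the left, is double on the right. The group is bonded on both sides to C1, an atom whose bonds change: the phenoxy group through its oxygen, the acetoxymethyl group through its methylene carbon. On the right, C1 is the ring carbon next to O9.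

The four reaction energies are electronic energies, computed for the gas phase; reaction energies are ranked with their signs, the more negative being the lower, and not ranked at 1.0 kcal/mol or less apart; either member's reaction energy is a difference between the separate, relaxed molecules of the two sides: right-hand side less left-hand side; reactants and products keep the structures optimised at B3LYP-D3(BJ)/def2-SVP, at whichever level their energy is computed.

Taken at B3LYP-D3(BJ)/def2-SVP, the reaction energy is -51.4 kcal/mol in the phenoxy member's case and -61.4 kcal/mol in the acetoxymethyl member's: a difference of 10.0 kcal/mol, and the acetoxymethyl member lies lower.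

At ωB97M-V/def2-TZVP the reaction energy of the phenoxy member is -45.9 kcal/mol and that of the acetoxymethyl member -56.4 kcal/mol, so that the acetoxymethyl member lies 10.5 kcal/mol lower.

The difference, the acetoxymethyl member's reaction energy less the phenoxy member's, is what a formal exchange would cost or give: the acetoxymethyl member's reaction forwards together with the phenoxy member's backwards.

As the level changes, the phenoxy member's reaction energy shifts by +5.5 kcal/mol, the acetoxymethyl member's by +5.0 kcal/mol; the difference was -10.0 kcal/mol and becomes -10.5 kcal/mol: a change of 0.5 kcal/mol.

In this class, where 333 pairs of 229 reactions are counted, signs aside, the median is 6.0 kcal/mol for a reaction energy's shift and 0.6 kcal/mol for a difference's change, and 1.4 kcal/mol bounds the change in eight pairs out of ten; 217 pairs can be ranked at B3LYP-D3(BJ)/def2-SVP, and at ωB97M-V/def2-TZVP the ranking is unchanged in 194, reversed in none and lost, as too close, in 23; this pair was itself counted.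

If the pair is a new one of this class, carry the difference at B3LYP-D3(BJ)/def2-SVP over unchanged; eight times out of ten the difference at ωB97M-V/def2-TZVP lies within 1.4 kcal/mol of that; in 194 of the 217 ranked pairs the lower member stays the same; single reaction energies are shifted at least twice as much, 6.0 kcal/mol against 0.6 kcal/mol in the median; the accuracy of either level is not what these counts test.

The rule, applied to this pair, misses by 0.5 kcal/mol, within the 1.4 kcal/mol allowed; the acetoxymethyl member stays the lower member, at B3LYP-D3(BJ)/def2-SVP and at ωB97M-V/def2-TZVP.

How often such an estimate holds was counted on some computed cases of the class; for further cases it may hold less often.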